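`CC[N+:3](=[CH2:1])[C-:2](C#N)[C:4](CC)=[O:7]`

Right, everyone, the bonds to name in this step are C1-O7, N3-C1, C2-C4 and C4-O7, and you can find each of them in the drawing: `CC[N+:3](=[CH2:1])[C-:2](C#N)[C:4](CC)=[O:7]>>CC[N:3]1[CH2:1][O:7][C:4](CC)=[C:2]1C#N`. C1-O7 forms, joining the methylene carbon C1 to the carbonyl oxygen O7. N3-C1 drops to a single bond. C4-O7 drops to a single bond as well, and C2-C4 rises to a double bond. None of the drawn bonds breaks outright. The reactant carries a formal plus on N3 and a formal minus on C2, and the product carries neither. The product is drawn with a five-membered ring. The step drawn here, read from left to right, is a ring closure of an acyl azomethine ylide to a 4-oxazoline.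

So how high is the barrier? And when one saddle point can be quoted as several numbers, which number do you mean? Let's fix a convention: unless something else is named, an energy here is an electronic energy at ωB97M-V/def2-TZVP on geometries from B3LYP-D3(BJ)/def2-SVP in the gas phase and a barrier is counted from the reactant at its lowest located minimum. Start from the bare electronic energy, where the step has a 7.5 kcal/mol barrier above the reactant at its lowest located minimum, in electronic energy at ωB97M-V/def2-TZVP//B3LYP-D3(BJ)/def2-SVP in the gas phase.

What happens when you bring in zero-point energy? The climb stands at a 7.5 kcal/mol barrier above the reactant at its lowest located minimum, in electronic energy with zero-point energy at ωB97M-V/def2-TZVP//B3LYP-D3(BJ)/def2-SVP in the gas phase. And with enthalpy? You read a 7.1 kcal/mol barrier above the reactant at its lowest located minimum, in enthalpy at ωB97M-V/def2-TZVP//B3LYP-D3(BJ)/def2-SVP in the gas phase. Now free energy, where the saddle point stands at a 7.9 kcal/mol barrier above the reactant at its lowest located minimum, in free energy (harmonic, 1 atm) at ωB97M-V/def2-TZVP//B3LYP-D3(BJ)/def2-SVP in the gas phase. Bring in the treatment of the low modes and you have a 7.9 kcal/mol barrier above the reactant at its lowest located minimum, in free energy (low modes after Grimme, 1 atm) at ωB97M-V/def2-TZVP//B3LYP-D3(BJ)/def2-SVP in the gas phase.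

What about the standard state? The standard state of a free energy for a dissolved species is the reference concentration at which that species is taken to stand, whatever its real concentration. Take a concentration as the standard state and you read a 7.9 kcal/mol barrier above the reactant at its lowest located minimum, in free energy (harmonic, 1 M) at ωB97M-V/def2-TZVP//B3LYP-D3(BJ)/def2-SVP in the gas phase. With the low modes treated as well, the step has a 7.9 kcal/mol barrier above the reactant at its lowest located minimum, in free energy (low modes after Grimme, 1 M) at ωB97M-V/def2-TZVP//B3LYP-D3(BJ)/def2-SVP in the gas phase.

Now hold the structures still and change the level of theory: on the geometries optimised at B3LYP-D3(BJ)/def2-SVP, the saddle point's and those of the minima on both sides, the barrier in electronic energy above the reactant at its lowest located minimum in the gas phase comes to 9.4 kcal/mol at B3LYP-D3(BJ)/def2-SVP, 10.4 kcal/mol at M06-2X/def2-TZVP, 8.0 kcal/mol at ωB97X-D/6-311+G(d,p), 8.3 kcal/mol at ωB97X-D/def2-TZVP and 7.5 kcal/mol at ωB97M-V/def2-TZVP. What does each shift amount to? Going from B3LYP-D3(BJ)/def2-SVP to M06-2X/def2-TZVP//B3LYP-D3(BJ)/def2-SVP, in electronic energy in the gas phase, moves the barrier, counted from the reactant at its lowest located minimum, by 1.0 kcal/mol: the two values count as about the same. Going from B3LYP-D3(BJ)/def2-SVP to ωB97X-D/6-311+G(d,p)//B3LYP-D3(BJ)/def2-SVP, in electronic energy in the gas phase, lowers the barrier, counted from the reactant at its lowest located minimum, by 1.4 kcal/mol. Going from B3LYP-D3(BJ)/def2-SVP to ωB97X-D/def2-TZVP//B3LYP-D3(BJ)/def2-SVP, in electronic energy in the gas phase, lowers the barrier, counted from the reactant at its lowest located minimum, by 1.1 kcal/mol.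

What about a surrounding medium? Going from the gas phase to a conductor-like polarizable continuum model of acetonitrile at B3LYP-D3(BJ)/def2-SVP, in electronic energy, moves the barrier, counted from the reactant at its lowest located minimum, by 0.1 kcal/mol: the two values count as about the same, and going from the gas phase to the SMD (solvation model based on density) continuum model of acetonitrile at B3LYP-D3(BJ)/def2-SVP, in electronic energy, moves the barrier, counted from the reactant at its lowest located minimum, by 0.4 kcal/mol: the two values count as about the same. And a second solvent? Going from the gas phase to a conductor-like polarizable continuum model of toluene at B3LYP-D3(BJ)/def2-SVP, in electronic energy, moves the barrier, counted from the reactant at its lowest located minimum, by 0.0 kcal/mol: the two values count as about the same, and going from the gas phase to the SMD (solvation model based on density) continuum model of toluene at B3LYP-D3(BJ)/def2-SVP, in electronic energy, moves the barrier, counted from the reactant at its lowest located minimum, by 0.3 kcal/mol: the two values count as about the same.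

Where does the step lead? The closure has a reaction energy of -2.4 kcal/mol between the minima at the two ends of the path, in electronic energy at B3LYP-D3(BJ)/def2-SVP in the gas phase. It also has a reaction energy of -8.7 kcal/mol between the minima at the two ends of the path, in electronic energy at ωB97M-V/def2-TZVP//B3LYP-D3(BJ)/def2-SVP in the gas phase.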